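What barrier does this step have, and how far does that number depend on the kind of calculation?

Start with the reaction as drawn: `[CH:2]#[N+:1][CH2-:8].COC(=O)O[CH:5]=[CH2:9]>>COC(=O)O[C@@H:5]1[CH:2]=[N:1][CH2:8][CH2:9]1`. As drawn, from left to right, this step is a 1,3-dipolar cycloaddition of a nitrile ylide to an alkene.

Look at what sits on the reacting atoms. The ylide is a chain of three atoms with the formally positive nitrogen N1 at its centre. Its end C2 bears one hydrogen and a triple bond to that nitrogen, and its other end C8 is a methylene carbon with the formal negative charge. In the alkene, C5 bears one hydrogen and the oxygen of a methyl carbonate group, and C9 is a methylene end. Two bonds form, C2-C5 and C8-C9, each joining an end of the ylide to an end of the alkene. C5-C9 drops to a single bond. New in the product is a five-membered ring of C5, C2, N1, C8 and C9 with no formal charges: C2 has a double bond to the ring nitrogen, and C5 is a stereocentre carrying the carbonate oxygen.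

On geometries from B3LYP-D3(BJ)/def2-SVP throughout: electronic energies in the gas phase, with barriers from the separated molecules. The barrier of this step: 4.6 kcal/mol at B3LYP-D3(BJ)/def2-SVP; 7.1 kcal/mol at ωB97M-V/def2-TZVP; the move, +2.5 kcal/mol. Computed alike, 250 steps of its class show a median move of +2.9 kcal/mol; eight of ten of those steps lie between +2.4 kcal/mol and +3.5 kcal/mol: this step lies inside that span. Take what B3LYP-D3(BJ)/def2-SVP gives for the barrier of a next step computed alike, add the class's median, and the result estimates the ωB97M-V/def2-TZVP barrier within an allowance of 0.6 kcal/mol: it held in eight of ten or more of these steps. With nothing added this step's barriers at B3LYP-D3(BJ)/def2-SVP and at ωB97M-V/def2-TZVP lie 2.5 kcal/mol apart; with the median added the sum reads 7.5 kcal/mol and misses by 0.4 kcal/mol: within the allowance. This step is itself among the 250 steps counted.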